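Let us look at the left-hand structure on the board, `CC/[C:4](=[N:8]\C(F)(F)F)[N:9](C)[C:2](C)=O`. C4 carries an ethyl group and two nitrogens. N8 is joined to C4 by a double bond and bears the trifluoromethyl group. N9 is joined to C4 by a single bond and bears a methyl group and the acetyl group, whose carbonyl carbon is C2. With labels on the reacting atoms, we draw the whole step as `CC/[C:4](=[N:8]\C(F)(F)F)[N:9](C)[C:2](C)=O>>CC/[C:4]([N:8](C(F)(F)F)[C:2](C)=O)=[N:9]\C`. C2-N8 forms and C2-N9 breaks, while C4-N8 drops to a single bond and N9-C4 rises to a double bond.

The step drawn here, read from left to right, is a 1,3-shift of an acyl group between the two nitrogens of an amidine.

The forecaster reasoned that the lone pair on N8 should attack C2. From the structures one would expect C2-N8 to change before C2-N9, with the new bond well developed before the old one starts to go. The forecaster pictured an addition-like phase and an elimination-like phase passing through one saddle, and it judged that shape to be a path in two stages. The forecaster reasoned that both phases should be compressed into a small ring, so that the transition state would sit central. The forecaster thought that the trifluoromethyl group would make N8 a poor nucleophile, and that the attack on C2 would be difficult. The height of the barrier should then come from that attack and from the small ring of atoms.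

Now we walk along the path from the reactant end. Unless the sentence names something else, read every energy as electronic energy at B3LYP-D3(BJ)/def2-SVP in the gas phase and every barrier as measured from the minimum at the reactant end of the path. We keep our eyes on C2-N8 and C2-N9, and the bond orders are of Wiberg's kind, in the IAO basis.

We look at C2, N8 and N9: at 1% of the stretch of the path in which the bonds change, the electronic energy at B3LYP-D3(BJ)/def2-SVP in the gas phase is 4.4 kcal/mol above the minimum at the reactant end of the path, with C2-N8 at 2.56 Å (bond order 0.03), C2-N9 at 1.45 Å (0.96).

Where does the transition state lie? The transition state is reached at 75% of the stretch of the path in which the bonds change.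

We turn again to C2-N8 and C2-N9: at 75% of the stretch of the path in which the bonds change, the electronic energy at B3LYP-D3(BJ)/def2-SVP in the gas phase is 29.5 kcal/mol above the minimum at the reactant end of the path, with C2-N8 at 1.78 Å (bond order 0.53), C2-N9 at 1.84 Å (0.47).

From the point at 75% of that stretch the energy has 15.2 kcal/mol yet to fall to the minimum at the product end of the path.

The calculation gives a reaction energy of 14.3 kcal/mol at B3LYP-D3(BJ)/def2-SVP in the gas phase, in electronic energy, between the minima at the two ends of the path.

How high is the climb? Our computed answer is a barrier of 31.1 kcal/mol at ωB97M-V/def2-TZVP//B3LYP-D3(BJ)/def2-SVP in the gas phase, in electronic energy, above the minimum at the reactant end of the path. Beside it stands a barrier of 29.5 kcal/mol at B3LYP-D3(BJ)/def2-SVP in the gas phase, in electronic energy, above the minimum at the reactant end of the path. The blind forecast of 30.0 kcal/mol for the barrier in electronic energy above the minimum at the reactant end of the path at B3LYP-D3(BJ)/def2-SVP in the gas phase lies 0.5 kcal/mol over the calculated value and counts as a hit.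

Do the bonds change together or one after the other? The blind forecast that C2-N8 would change before C2-N9 along the path does not hold: along the path C2-N8 and C2-N9 change together. We can put the two midpoints on the board: C2-N8 is half changed at 71% of the stretch of the path in which the bonds change, and C2-N9 is half changed at 72% of that stretch.

Now the shape of the whole path: the blind forecast that the path would run in two stages does not hold: along the path the bonds change in one stage.

The blind forecast that the transition state would be central holds: early or late is judged here by the bond orders: on average the two forming and breaking bonds have come 59% of their way at the transition state (early under 40%, late over 60%), which makes it central; the place on the way, in per cent of the stretch, is a second measure.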